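What stays the same on both sides of this step is every bond: each atom keeps its neighbours, and the same drawing serves for start and end. We put it on the board: `c12c(cc(cc2)O[C@@H](c2c(Cl)cncc2Cl)C)c(n[nH]1)[NH:1][C@@H:5]1[CH2:2][O:7][CH2:3][CH2:6][C@@H:8]1[NH:4]C(=O)C=C`. Geometries and energies were taken from OrbMol v2, a neural network potential. We begin by tracing the ring that moves, C6-C3-O7-C2-C5-C8, which closes through the bond C8-C6 and has O7 as its oxygen. Around the ring, C2, C3 and C6 carry only hydrogens, while the substituents sit together on the neighbouring stereocentres C5 and C8. On C5 we find N1, which leads to an indazole, and the benzene ring of that indazole carries an ether oxygen. That oxygen leads to a stereocentre bearing a methyl group and a dichloropyridine ring. On C8 we find N4, the nitrogen of an amide that ends in a vinyl group. The drawing gives us the connections, but it leaves the ring's shape open. As we begin, which of the nitrogens stands axial and which equatorial? N1 on C5 is axial and N4 on C8 is equatorial in the starting chair. The path starts from this chair, which need not be the lower one. Now we ask what the ring does from this start, and whether the end of the step is a second chair or another form. What happens here is a tetrahydropyran ring leaving its chair. A chair lies at the start and a twist-boat at the end. How deep is the pucker at each of the three points? In the chair the ring's puckering amplitude is 0.59 Å, at the top of the barrier 0.60 Å, in the twist-boat 0.75 Å. The potential was trained to match ωB97M-V/def2-TZVPD. What does the step cost at its top and at its end? Gas-phase electronic energy is meant, measured from the starting minimum, unless said otherwise. The path passes through a saddle point 10.5 kcal/mol above the start in electronic energy, and we assign that same point a barrier of 10.7 kcal/mol in free energy at 298 K, Grimme's treatment of low modes. The path was followed from one starting conformer. The end lies 7.9 kcal/mol above the start in electronic energy. In free energy at 298 K, end minus start is 8.1 kcal/mol. From the end of the step, the ring faces a return barrier of 2.6 kcal/mol in electronic energy. This is the first leg of a ring inversion; the way on to the other chair was not computed.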